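`C=C(/[CH:4]=[C:8](/C)O)[NH:2]C`

Look at the bonds before anything else. N2-C8 forms, and that is the one new bond of this step. C8-C4, drawn double in the starting material, drops to a single bond. Here is the whole change with its labels: `C=C(/[CH:4]=[C:8](/C)O)[NH:2]C>>C=C1[CH-:4][C@@:8](C)(O)[N@H+:2]1C`.

What do the drawings tell you? In `C=C(/[CH:4]=[C:8](/C)O)[NH:2]C` the nitrogen N2 carries a methyl group and a hydrogen, and C8 carries a methyl group and a hydroxyl group. Between N2 and C8 lie two carbon atoms, one of them C4, so closing the bond gives a four-membered ring in `C=C1[CH-:4][C@@:8](C)(O)[N@H+:2]1C`. Look at the formal charges as well. The starting material is drawn with none. In the product N2 has four bonds and a positive charge, and C4 bears a negative charge.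

Now the questions. How high is the barrier to this ring closure? And how does that number depend on the level at which you ask for it? You need a convention before you read any energy: energies are given in electronic energy at B3LYP-D3(BJ)/def2-SVP in the gas phase, unless something else is named, and a barrier is counted from the minimum at the reactant end of the path. The saddle point and the minima on both sides of it were optimised at B3LYP-D3(BJ)/def2-SVP, and every other level is a single point on those structures.

Start with the geometry's own level, where the calculation finds a 63.6 kcal/mol barrier in electronic energy above the minimum at the reactant end of the path at B3LYP-D3(BJ)/def2-SVP in the gas phase. The product end of the same path comes with a 56.0 kcal/mol reaction energy in electronic energy between the minima at the two ends of the path at B3LYP-D3(BJ)/def2-SVP in the gas phase.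

What does the next level say? You get a 64.4 kcal/mol barrier in electronic energy above the minimum at the reactant end of the path at M06-2X/def2-TZVP//B3LYP-D3(BJ)/def2-SVP in the gas phase. As for the shift, set against B3LYP-D3(BJ)/def2-SVP, M06-2X/def2-TZVP//B3LYP-D3(BJ)/def2-SVP moves the barrier, counted from the minimum at the reactant end of the path, by 0.8 kcal/mol, which counts as about the same, both in electronic energy in the gas phase. For the product the same level yields a 53.2 kcal/mol reaction energy in electronic energy between the minima at the two ends of the path at M06-2X/def2-TZVP//B3LYP-D3(BJ)/def2-SVP in the gas phase.

And the third level? Its answer is a 62.1 kcal/mol barrier in electronic energy above the minimum at the reactant end of the path at ωB97M-V/def2-TZVP//B3LYP-D3(BJ)/def2-SVP in the gas phase. The product end stands at a 52.0 kcal/mol reaction energy in electronic energy between the minima at the two ends of the path at ωB97M-V/def2-TZVP//B3LYP-D3(BJ)/def2-SVP in the gas phase. Set against B3LYP-D3(BJ)/def2-SVP, ωB97M-V/def2-TZVP//B3LYP-D3(BJ)/def2-SVP lowers the barrier, counted from the minimum at the reactant end of the path, by 1.5 kcal/mol, both in electronic energy in the gas phase.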